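The bonds to be made and broken in `[CH:9]#[N+:4][S-:6].C[C:1]#[C:3]C>>C[c:1]1[cH:9][n:4][s:6][c:3]1C` can be read off the labels: C9-C1 and S6-C3 form, and no bond breaks outright. The other two changes are changes of order: C9-N4 and C1-C3 are triple bonds in the reactants, and in a Kekulé drawing of the product each is a double bond. The partner that carries C9 is a chain of three atoms, C9, N4 and S6, with one hydrogen on C9, a formal positive charge on N4 and a formal negative charge on S6. The two ends of that chain, C9 and S6, are the atoms that take up new neighbours, while N4 in the middle takes up none. The nitrogen-sulfur bond is present on both sides of the arrow, so the chain enters the product intact. The other partner is an alkyne whose triple bond C1-C3 carries one methyl group at each end. The two alkyne carbons are alike as drawn, so the chain can add in one constitutional sense alone: whichever carbon takes C9 is the one labelled C1, and the product is the same either way. Three atoms from the chain and two from the alkyne make a five-membered ring, an isothiazole with the ring sequence C1, C9, N4, S6, C3. Each methyl group stays on its carbon, so the product carries them on the adjacent ring atoms C1 and C3, and C9 keeps its hydrogen. The formal charges on N4 and S6 are gone in the product, which is drawn neutral: S6 now has the two ring neighbours N4 and C3, and N4 has C9 and S6. C9 goes from two neighbours, its hydrogen and N4, to three, with C1 as the new one.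

No structure was relaxed in a solvent: each number there rests on single points at the gas-phase geometries and is set against the gas phase; energies are electronic, at B3LYP-D3(BJ)/def2-SVP, the barrier counted from the complex of the two partners; 0.5 kcal/mol or less counts as about the same. The calculation gives this step a barrier of 14.2 kcal/mol in the gas phase. In the conductor-like model acetonitrile raises the barrier by 0.4 kcal/mol and toluene raises it by 0.3 kcal/mol: both count as about the same as in the gas phase. In SMD acetonitrile raises the barrier by 0.7 kcal/mol and toluene raises it by 0.8 kcal/mol. For each solvent the two continuum models, the conductor-like one and SMD, give barriers within 0.5 kcal/mol of each other. Both new bonds end at a carbon of the alkyne, C1 for C9 and C3 for S6. The charges are IAO charges. The labelled atoms are, as drawn, C9, N4 and S6 of the three-atom chain and C1 and C3 of the alkyne; C9-C1 and S6-C3 form at them, and C9-N4 and C1-C3 go from triple to double bonds in the Kekulé drawing. Signs aside, the labelled atoms bear about as much charge at the transition state as at the reactant end of the path. Take 100 steps computed alike whose labelled atoms bear about as much charge, signs aside, at the transition state: acetonitrile in the conductor-like model lowers the barrier in 48 of them, leaves it about the same in 35 and raises it in 17; this step is among the 35 with about the same barrier; in SMD acetonitrile raises this step's barrier.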